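A: The forecaster could see the two drawn structures, `C[C:4]([N:7]=[C:1]=O)=[C:9](O)O` and `C[C:4]1=[N:7][C:1](=O)[C:9]1(O)O`, the bonds that change, the method and the medium. It saw no energy, no length and no bond order.

B: What do the drawings alone say?

A: C9 carries two hydroxyl groups and is doubly bonded to C4. C4 bears the methyl group and N7, and N7 is joined to C1 of the isocyanate group. C9-C1 forms, so a ring closes. C9-C4 drops to a single bond, C4-N7 rises to a double bond, and N7-C1 drops to a single bond.

B: And how did the reasoning go from there?

A: The forecaster mistakenly reasoned that the two hydroxyl groups would make C9 a nucleophile, when in fact they make the far alkene carbon, C4, nucleophilic, and it took C1 to be the electrophilic partner. It thought that this supposed polarity should soften the climb. The forecaster argued that the small product ring and the lost conjugation should make the step cost energy. The forecaster also expected the twisting of the end groups to cost energy ahead of any gain from overlap. From the energy cost it inferred that the saddle point should come late, with the ring well formed. The new bond was therefore expected to be rather short there.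

B: Start with the geometry, then. How close are the two carbons at the top?

A: The reacting atoms form a ring of four atoms there, and the optimised structure has C9-C1 measuring 2.04 Å at the transition state. On this distance, the forecast of 2.05 Å for C9-C1 was 0.01 Å too long, which counts as a hit. For scale, the closed ring shows C9-C1 measuring 1.58 Å at the product end of the path.

B: A length is one gauge. What about the bond orders?

A: A convention is needed here: by bond order is meant the Wiberg bond order in the IAO basis, by charge the IAO charge, at B3LYP-D3(BJ)/def2-SVP. The calculation finds C9-C1 with a bond order of 0.40 at the transition state, and C9-C1 stands at 44% of its change in bond order. Around the ring stand C9-C4 with a bond order of 1.19, C4-N7 with a bond order of 1.36 and N7-C1 with a bond order of 1.37.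

B: Do these changes come in separate phases?

A: Along the path the bonds change in one stage.

B: Where on the path does the saddle point lie?

A: The blind forecast that the transition state would be late does not hold: the saddle point is central.

B: Now the energies. What is the convention?

A: For everything that comes now, unless something else is named, an energy here is an electronic energy at ωB97M-V/def2-TZVP on geometries from B3LYP-D3(BJ)/def2-SVP in the gas phase, and a barrier is counted from the minimum at the reactant end of the path. The closure comes with a 15.1 kcal/mol reaction energy in electronic energy between the minima at the two ends of the path at ωB97M-V/def2-TZVP//B3LYP-D3(BJ)/def2-SVP in the gas phase.

B: And how high is the climb?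

A: The computed profile has a barrier in electronic energy above the minimum at the reactant end of the path at ωB97M-V/def2-TZVP//B3LYP-D3(BJ)/def2-SVP in the gas phase that comes to 46.3 kcal/mol. As for that height, the blind forecast of 32.0 kcal/mol for the barrier in electronic energy above the minimum at the reactant end of the path at ωB97M-V/def2-TZVP//B3LYP-D3(BJ)/def2-SVP in the gas phase was 14.3 kcal/mol too low.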